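How high is the barrier between this three-membered ring and its two fragments? The step as drawn is `CC(=O)OC[C@:9]1([O:1]C)[N:2]=[N:3]1>>CC(=O)OC[C:9][O:1]C.[N:2]#[N:3]`. As drawn, from left to right, this step is a loss of dinitrogen from a diazirine to a carbene. The reactant `C[O:1][C:9]1(COC(C)=O)[N:2]=[N:3]1` carries a three-membered ring with a nitrogen-nitrogen double bond. Its ring carbon, C9, bears a methoxy group through O1 and a methylene group that carries an acetate ester. Two bonds have to break, C9-N2 and C9-N3. N2-N3 is drawn double in the ring and triple in the product. The open questions are plain: do the two breaking bonds stretch evenly, what do N2-N3 and O1-C9 look like at the saddle point, and how is charge shared out there?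

The path starts from C9-N2 measuring 1.46 Å at the reactant end of the path and C9-N3 measuring 1.46 Å. How even is the stretching at the saddle point? In the calculation, C9-N2 at the transition state, 1.73 Å, is shorter than C9-N3, 2.01 Å. By bond order is meant the Wiberg bond order in the IAO basis, by charge the IAO charge, at B3LYP-D3(BJ)/def2-SVP. The same two bonds can now be compared by bond order: the bond order of C9-N3 at the transition state, 0.49, is smaller than that of C9-N2, 0.65. C9-N2 has covered 31% of the way to its product bond order at the transition state, and C9-N3 has covered 47% of the way to its product bond order. Over the pair, the two breaking bonds have made 39% of their change in bond order on average, and the step has a synchronicity of 0.79 at the transition state. Where does this point lie between reactant and product? The transition state is early, and the path has a single stage.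

The remaining bonds at this point show a bond order of 2.36 for N2-N3 at the transition state and a bond order of 1.27 for O1-C9. Which atoms take up charge on the way there? The ring carbon appears as C9 with a charge of 0.31 e at the reactant end of the path, then as C9 with a charge of 0.14 e at the transition state. The nitrogen atoms follow as N2 with a charge of -0.08 e at the reactant end of the path, then N2 with a charge of -0.01 e at the transition state. For its partner the pair of values is N3 with a charge of -0.08 e at the reactant end of the path, then N3 with a charge of -0.10 e at the transition state.

Now the energies. Unless something else is named, an energy here is an electronic energy at ωB97M-V/def2-TZVP on geometries from B3LYP-D3(BJ)/def2-SVP in the gas phase, and a barrier is counted from the reactant at its lowest located minimum. The calculation gives a barrier of 28.0 kcal/mol in electronic energy above the reactant at its lowest located minimum at ωB97M-V/def2-TZVP//B3LYP-D3(BJ)/def2-SVP in the gas phase. Where does the step end? The two fragments arrive at a -0.3 kcal/mol reaction energy in electronic energy between the separate, relaxed molecules of the two sides at ωB97M-V/def2-TZVP//B3LYP-D3(BJ)/def2-SVP in the gas phase.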